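Which groups sit on the reacting atoms? Look at the drawn reactions: `[CH2:2]=[N+:5]=[N-:9].C[C:1]#[C:7]C(F)F>>C[C:1]1=[C:7](C(F)F)[N:9]=[N:5][CH2:2]1` for the difluoromethyl member and `[CH2:2]=[N+:5]=[N-:9].COC(OC)[C:7]#[C:1]C>>COC(OC)[C:7]1=[C:1](C)[CH2:2][N:5]=[N:9]1` for the dimethoxymethyl member. Both start from diazomethane, `[CH2:2]=[N+:5]=[N-:9]`. The alkyne partner is `C[C:1]#[C:7]C(F)F` in one member and `C[C:1]#[C:7]C(OC)OC` in the other. In each alkyne, C1 bears a methyl group and C7 bears the group that varies. The new bonds are C2-C1 and N9-C7, and a ring of five atoms closes. C1-C7, drawn triple in the alkyne, stands double in the ring, and C2-N5, drawn double in diazomethane, stands single. The varied group therefore stands directly on an atom that gains a bond.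

What could be said from these structures alone? The forecaster reasoned that diazomethane would attack as a nucleophilic dipole. It expected the reactivity to depend on how low the empty orbital of the alkyne would lie. The forecaster argued that electron-withdrawing groups on the alkyne should lower the barrier. The forecaster judged the difluoromethyl group to be a strong inductive acceptor. The forecaster judged the dimethoxymethyl group to be a milder activator. The forecaster concluded that the difluoromethyl member should have the lower barrier. The forecaster judged how wide the gap between the two barriers would be.

Unless something else is named, barriers are counted from the complex of the two partners and given in electronic energy, in the gas phase, at ωB97M-V/def2-TZVP//B3LYP-D3(BJ)/def2-SVP. On the order of the two members, the blind forecast that the difluoromethyl member would have the lower barrier holds: the barrier in electronic energy above the complex of the two partners at ωB97M-V/def2-TZVP//B3LYP-D3(BJ)/def2-SVP in the gas phase for the difluoromethyl member, 19.0 kcal/mol, is lower than that for the dimethoxymethyl member, 22.5 kcal/mol. The blind forecast of 3.0 kcal/mol for the gap by which the difluoromethyl member would lie below the other, both barriers taken in electronic energy above the complex of the two partners at ωB97M-V/def2-TZVP//B3LYP-D3(BJ)/def2-SVP in the gas phase, came out 0.5 kcal/mol too small, which counts as a hit. Read from one member to the other, the barrier in electronic energy above the complex of the two partners at ωB97M-V/def2-TZVP//B3LYP-D3(BJ)/def2-SVP in the gas phase of the dimethoxymethyl member lies 3.5 kcal/mol above that of the difluoromethyl member.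

What has to be known next is what each transition state looks like, and that needs a definition of the quantities used: charges are IAO charges and bond orders are Wiberg bond orders in the IAO basis, at B3LYP-D3(BJ)/def2-SVP. In the calculation, the transition state is early in both members. The place to look is N9-C7, at the carbon that bears the varied group, and then C2-C1, at the carbon that bears the methyl group. For these two bonds and for the atoms C2 and N9, the two members are about the same in the C2-C1 distance, the N9-C7 distance, the charge on C2 and the charge on N9, all at the transition state.

What, then, differs at the saddle point? The two alkyne carbons deserve a look. At the carbon bearing the varied group, the charge on C7 at the transition state of the dimethoxymethyl member, -0.11 e, is more positive than that at the transition state of the difluoromethyl member, -0.14 e. At its neighbour, the charge on C1 at the transition state of the difluoromethyl member, -0.02 e, is more positive than that at the transition state of the dimethoxymethyl member, -0.05 e.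

Where does each path end? Between the two ends, the reaction energy in electronic energy between the minima at the two ends of the path at ωB97M-V/def2-TZVP//B3LYP-D3(BJ)/def2-SVP in the gas phase for the dimethoxymethyl member, -50.5 kcal/mol, is higher than that for the difluoromethyl member, -54.7 kcal/mol.

One check remains: how much of the gap hangs on the method used for the energy? The difluoromethyl member has a barrier of 17.8 kcal/mol in electronic energy above the complex of the two partners at B3LYP-D3(BJ)/def2-SVP in the gas phase for the difluoromethyl member. The dimethoxymethyl member has a barrier of 21.3 kcal/mol in electronic energy above the complex of the two partners at B3LYP-D3(BJ)/def2-SVP in the gas phase for the dimethoxymethyl member.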